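`CC(C)O/[CH:3]=[CH:1]/[O:9][CH2:2][C:6]#[CH:7]`

C3 carries an isopropoxy group and is joined by a double bond to C1. C1 carries the oxygen O9, and O9 leads through the methylene carbon C2 to the alkyne carbons C6 and C7, of which C7 is the terminal one. The reaction as drawn is `CC(C)O/[CH:3]=[CH:1]/[O:9][CH2:2][C:6]#[CH:7]>>CC(C)O[C@H:3]([CH:7]=[C:6]=[CH2:2])[CH:1]=[O:9]`. As drawn, from left to right, this step is a propargyl Claisen-type [3,3]-sigmatropic rearrangement to an allene.

The drawing fixes the bonds. C3-C7 forms and O9-C2 breaks. C1-O9 rises to a double bond, C3-C1 drops to a single bond, C6-C7 drops from a triple to a double bond, and C2-C6 rises to a double bond. In the drawn product C3 holds the isopropoxy group, the aldehyde carbon C1 and the allene carbon C7, and the allene runs through C7, C6 and C2.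

The forecaster pictured a concerted process with one transition state and no intermediate, so that the path would run in one stage. The forecaster reasoned that the linear alkyne would add a geometric cost to the barrier, and it expected the isopropoxy group on C3 to offset part of that cost. The forecaster argued that O9 would take up electron density as its bond to C2 loosened, and it expected O9-C2 to run ahead of C3-C7. The forecaster judged that the transition state would sit midway between the two ends, since the bond changes would be partial on both sides.

Throughout, energies are given in electronic energy at B3LYP-D3(BJ)/def2-SVP in the gas phase, unless something else is named, and a barrier is counted from the minimum at the reactant end of the path. Likewise, by bond order is meant the Wiberg bond order in the IAO basis, by charge the IAO charge.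

The atoms to look at are C3 and C7, and O9 and C2. 2% into the stretch of the path in which the bonds change, the electronic energy at B3LYP-D3(BJ)/def2-SVP in the gas phase stands at 12.3 kcal/mol above the minimum at the reactant end of the path; C3-C7 is 2.63 Å long (bond order 0.04), O9-C2 is 1.47 Å long (0.89).

How many stages does the path run in? The blind forecast that the path would run in one stage holds: the path has a single stage.

Where does the transition state lie? The transition state comes at 38% of the stretch of the path in which the bonds change. The blind forecast that the transition state would be central does not hold: judged by how far the bond changes have come at the transition state, 39% on average (under 40% early, over 60% late), the transition state is early; the per cent of the stretch says where it lies on the way, which is another measure.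

And do the two bonds change together or one after the other? O9-C2 reaches half of its change at 38% of the stretch of the path in which the bonds change, and C3-C7 reaches half of its change at 55% of that stretch. O9-C2 is further along than C3-C7 at the transition state. On the sequence, the blind forecast that O9-C2 would change before C3-C7 along the path has the numbers leaning its way: they put O9-C2 ahead, though not by enough on every measure for a firm call.

How high is the barrier? The calculation gives a barrier of 28.7 kcal/mol in electronic energy above the minimum at the reactant end of the path at ωB97M-V/def2-TZVP//B3LYP-D3(BJ)/def2-SVP in the gas phase. The path itself has a barrier of 23.0 kcal/mol in electronic energy above the minimum at the reactant end of the path at B3LYP-D3(BJ)/def2-SVP in the gas phase. The blind forecast of 29.0 kcal/mol for the barrier in electronic energy above the minimum at the reactant end of the path at B3LYP-D3(BJ)/def2-SVP in the gas phase came out 6.0 kcal/mol too high.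

The same four atoms, C3 and C7, O9 and C2, close the account of the stretch. 100% into the stretch of the path in which the bonds change, the electronic energy at B3LYP-D3(BJ)/def2-SVP in the gas phase stands at 6.7 kcal/mol below the minimum at the reactant end of the path; C3-C7 is 1.59 Å long (bond order 0.90), O9-C2 is 2.51 Å long (0.02).

At 100% of that stretch the path is not yet at its end: the energy there lies 15.8 kcal/mol above the minimum at the product end of the path. The step has a reaction energy of -22.5 kcal/mol in electronic energy between the minima at the two ends of the path at B3LYP-D3(BJ)/def2-SVP in the gas phase.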